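The ring in which the bonds change here holds four atoms, and the reaction as drawn names them: `[O:3]=[CH2:6].NC[O:1][C:7](=O)O>>NC[O:1][CH2:6][O:3][C:7](=O)O`. Around the ring they run C6, O1, C7, O3, and back to C6. Formaldehyde, `[CH2:6]=[O:3]`, brings C6 and O3, joined by a double bond, with two hydrogens on C6. The second molecule, `NC[O:1][C:7](=O)O`, brings O1 and C7, joined by a single bond. C7 there carries three oxygens: O1, a doubly bonded oxygen and a hydroxyl oxygen. O1 links C7 to a methylene carbon that bears the amino group. In the molecule on the right of the arrow, `NC[O:1][CH2:6][O:3][C:7](=O)O`, C6 is bonded to both O1 and O3, and O3 has taken the place of O1 on C7. Read from the drawing, the formaldehyde unit enters the bond between O1 and C7.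

Two bonds form, C6-O1 and C7-O3. One bond breaks, C7-O1. C6-O3 drops to a single bond. C7 has three oxygen neighbours on both sides of the arrow, and the exchange at that carbon is one oxygen for another. The amino group, the doubly bonded oxygen and the hydroxyl group stay as drawn.

Three questions stand open. Where along the path does the transition state lie? Do C7-O1 and C7-O3, the two bonds of the exchange at C7, change together or one after the other? And how high is the barrier of this step?

Two conventions hold for what comes. Unless something else is named, an energy here is an electronic energy at B3LYP-D3(BJ)/def2-SVP in the gas phase, and a barrier is counted from the complex of the two partners. Bond orders are Wiberg bond orders in the IAO basis.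

O1 is the atom to look at along the way, bonded to C7 in the one drawing and to C6 in the other. The distances to read are those of the two bonds that form and that of the bond that breaks. In the calculation, at 2% of the stretch of the path in which the bonds change the electronic energy at B3LYP-D3(BJ)/def2-SVP in the gas phase is 14.6 kcal/mol above the complex of the two partners, with C6-O1 at 2.22 Å (bond order 0.08), C7-O3 at 2.43 Å (0.01), C7-O1 at 1.35 Å (1.03).

The next place to look is the saddle point of the path. The atom in question is still O1. Where does the saddle point lie? The transition state lies at 46% of the stretch of the path in which the bonds change, and judged by how far the bond changes have come, the transition state is central. What do the three distances show there? In the computed structure, at 46% of the stretch of the path in which the bonds change the electronic energy at B3LYP-D3(BJ)/def2-SVP in the gas phase is 49.7 kcal/mol above the complex of the two partners, with C6-O1 at 1.64 Å (bond order 0.62), C7-O3 at 1.88 Å (0.34), C7-O1 at 1.58 Å (0.65).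

How high is that saddle point, counted as a barrier? In the calculation the climb comes out as a 49.7 kcal/mol barrier in electronic energy above the complex of the two partners at B3LYP-D3(BJ)/def2-SVP in the gas phase. Beside it stands a 49.5 kcal/mol barrier in electronic energy above the complex of the two partners at ωB97M-V/def2-TZVP//B3LYP-D3(BJ)/def2-SVP in the gas phase.

Now the question of the two bonds at C7: do they move as a pair? Along the path C7-O1 and C7-O3 change together. C7-O1 is half changed at 53% of the stretch of the path in which the bonds change, and C7-O3 is half changed at 57% of that stretch. For the bond changes as a whole, along the path the bonds change in one stage.

The view now moves to the product side of the saddle point, with O1 again the atom to look at. On the computed path, at 99% of the stretch of the path in which the bonds change the electronic energy at B3LYP-D3(BJ)/def2-SVP in the gas phase is 7.9 kcal/mol above the complex of the two partners, with C6-O1 at 1.38 Å (bond order 1.01), C7-O3 at 1.37 Å (0.96), C7-O1 at 2.20 Å (0.05). The point at 99% of that stretch is not the path's end: its energy stands 18.9 kcal/mol above the minimum at the product end of the path. The step has a reaction energy of -11.0 kcal/mol in electronic energy between the minima at the two ends of the path at B3LYP-D3(BJ)/def2-SVP in the gas phase.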